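`Fc1ccc([C:3]#[N+:1][O-:8])cc1.C[C:4](F)=[CH2:5]`

What does putting fluorine in place of a methyl group on C4 do to this cycloaddition?

Start with the drawings. Both members begin from the nitrile oxide `[O-:8][N+:1]#[C:3]c1ccc(F)cc1`, whose ends C3 and O8 are joined through N1. Its partner is `[CH2:5]=[C:4](C)F` in the fluoro member and `[CH2:5]=[C:4](C)C` in the methyl member. In each alkene C5 is an unsubstituted methylene end, and C4 carries a methyl group plus the group that varies: fluorine in the fluoro member, a second methyl group in the methyl member. So the change sits directly on an atom that gains a bond. C3-C5 and O8-C4 form, C5-C4 drops to a single bond, C3-N1 drops to a double bond, and a ring of five atoms closes in `C[C@@]1(F)CC(c2ccc(F)cc2)=NO1` and `CC1(C)CC(c2ccc(F)cc2)=NO1`.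

From these structures the forecaster reasoned that fluorine would let C4 bend at a lower distortion cost. It reasoned that the small fluorine would also leave the oxygen an easier approach to C4. The forecaster expected oxygen and fluorine on one carbon to gain a lone-pair stabilization as O8-C4 starts to form. The forecaster thought the two methyl groups of the other alkene would give a better orbital match, but it judged that the effects at C4 would outweigh that match. So the forecaster expected the fluoro member to have the lower barrier, and it guessed a figure for the gap.

What follows is electronic energy at ωB97M-V/def2-TZVP on geometries from B3LYP-D3(BJ)/def2-SVP in the gas phase wherever nothing else is named, with each barrier counted from the separated molecules. As to the order of the two members, the blind forecast that the fluoro member would have the lower barrier does not hold: the barrier in electronic energy above the separated molecules at ωB97M-V/def2-TZVP//B3LYP-D3(BJ)/def2-SVP in the gas phase for the methyl member, 13.1 kcal/mol, is lower than that for the fluoro member, 14.7 kcal/mol. In the calculation, the barrier in electronic energy above the separated molecules at ωB97M-V/def2-TZVP//B3LYP-D3(BJ)/def2-SVP in the gas phase of the fluoro member lies 1.6 kcal/mol above that of the methyl member. For the size of the gap, the blind forecast of 1.5 kcal/mol for the gap by which the fluoro member would lie below the other, both barriers taken in electronic energy above the separated molecules at ωB97M-V/def2-TZVP//B3LYP-D3(BJ)/def2-SVP in the gas phase, came out 3.1 kcal/mol too large.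

Now take the transition states. By bond order is meant the Wiberg bond order in the IAO basis, by charge the IAO charge, at B3LYP-D3(BJ)/def2-SVP. The transition state is early in both members. The varied group stands on C4. The bond to ask about now is O8-C4. The optimised structures have O8-C4 at 2.40 Å at the transition state of the fluoro member and O8-C4 at 2.43 Å at the transition state of the methyl member. On the nitrile oxide side, the two members are about the same in the C3-C5 distance, the charge on C3 and the charge on O8, all at the transition state. The step ends in the two products, and there the reaction energy in electronic energy between the separate, relaxed molecules of the two sides at ωB97M-V/def2-TZVP//B3LYP-D3(BJ)/def2-SVP in the gas phase for the fluoro member, -58.1 kcal/mol, is lower than that for the methyl member, -52.7 kcal/mol.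

That leaves the two alkene carbons. At the atom bearing the group, the charge on C4 at the transition state of the methyl member, 0.08 e, is more negative than that at the transition state of the fluoro member, 0.34 e. At its neighbour, the charge on C5 at the transition state of the fluoro member, -0.37 e, is more negative than that at the transition state of the methyl member, -0.33 e. Does the charge on C5 at the transition state go along with the barrier in this pair?

In this pair the lower barrier in electronic energy above the separated molecules at ωB97M-V/def2-TZVP//B3LYP-D3(BJ)/def2-SVP in the gas phase goes with the less negative charge on C5 at the transition state.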